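How high is the barrier for the rearrangement of `[C-:6]#[N+:5][c:1]1ccc(C(F)(F)F)cc1` into `N#Cc1ccc(C(F)(F)F)cc1`, and what does the transition state of this step look like?

On seeing the structures, the forecaster thought of a shift of the aryl group from one end of the carbon-nitrogen unit to the other, inside a single molecule. As drawn, the ring carbon C1 carries N5, and N5 is triply bonded to the terminal atom C6. The trifluoromethyl group stands on the ring carbon para to C1. In the product C1 carries C6, and the triple bond between C6 and N5 is still drawn. So C1-C6 forms and C1-N5 breaks in the same step, as the labelled reaction `FC(F)(F)c1cc[c:1]([N+:5]#[C-:6])cc1>>FC(F)(F)c1cc[c:1]([C:6]#[N:5])cc1` sets out. The six-membered ring and the trifluoromethyl group appear unchanged on both sides.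

The forecaster reasoned that the triple bond would stay intact throughout, so that the migrating carbon would slide along the side of the small unit. The forecaster pictured a bridged arrangement with C1 roughly equidistant from N5 and C6 and the carbon-nitrogen unit lying side-on to it. The ring should help somewhat, since the bridged geometry could spread the partial charges that would develop as the bond to N5 loosened. The forecaster argued that C1 would carry some positive character, since the carbon-nitrogen unit would keep most of the electrons of the breaking bond. The trifluoromethyl group was thought to pull electron density out of the ring and thereby to raise the barrier slightly. The forecaster judged this effect to be modest, with the substituent remote and the charge separation small. The forecaster reasoned that a shift of this type would be costly, since one bond would have to break while the new one was only partly formed. The gain from the stronger nitrile should come only past the saddle point. The forecaster expected the two distances from C1 to be similar at the transition state, and it expected the saddle point to lie roughly midway between reactant and product. The forecaster concluded with a figure for the free-energy barrier and one for each of the two distances.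

The height of the climb is the first thing to settle. For the energies, barriers are counted from the reactant at its lowest located minimum; unless something else is named they are given in free energy (low modes after Grimme, 1 atm), in the gas phase, at ωB97M-V/def2-TZVP//B3LYP-D3(BJ)/def2-SVP. On the geometries optimised at B3LYP-D3(BJ)/def2-SVP, the saddle point's and those of the minima on both sides, the barrier in free energy (low modes after Grimme, 1 atm) above the reactant at its lowest located minimum in the gas phase comes to 40.9 kcal/mol at B3LYP-D3(BJ)/def2-SVP, 36.0 kcal/mol at M06-2X/6-311+G(d,p), 36.6 kcal/mol at M06-2X/def2-TZVP, 39.9 kcal/mol at PBE0-D3(BJ)/def2-SVP and 35.8 kcal/mol at ωB97M-V/def2-TZVP. The blind forecast of 37.0 kcal/mol for the barrier in free energy (low modes after Grimme, 1 atm) above the reactant at its lowest located minimum at ωB97M-V/def2-TZVP//B3LYP-D3(BJ)/def2-SVP in the gas phase was 1.2 kcal/mol too high, which counts as a hit.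

The next question is what a surrounding medium does to the barrier. Going from the gas phase to the SMD (solvation model based on density) continuum model of acetonitrile at B3LYP-D3(BJ)/def2-SVP, in electronic energy, moves the barrier, counted from the reactant at its lowest located minimum, by 0.3 kcal/mol, which counts as about the same. Going from the gas phase to the SMD (solvation model based on density) continuum model of toluene at B3LYP-D3(BJ)/def2-SVP, in electronic energy, moves the barrier, counted from the reactant at its lowest located minimum, by 0.2 kcal/mol, which counts as about the same. The step as a whole comes with a reaction energy in free energy (low modes after Grimme, 1 atm) between the separate, relaxed molecules of the two sides at ωB97M-V/def2-TZVP//B3LYP-D3(BJ)/def2-SVP in the gas phase that comes to -18.8 kcal/mol.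

Now the geometry, bond by bond. For the forming bond, the product end of the path serves as the reference, with C1-C6 at 1.44 Å at the product end of the path. The optimised saddle point has C1-C6 at 1.64 Å at the transition state. The forecast of 1.85 Å for C1-C6 was 0.21 Å too long.

On the side of the breaking bond, the path sets out with C1-N5 at 1.38 Å at the reactant end of the path. The saddle point has C1-N5 at 1.77 Å at the transition state. The forecast of 1.82 Å for C1-N5 was 0.05 Å too long, which counts as a hit.

What remains is the look of the transition state in electronic terms. Bond orders are Wiberg bond orders in the IAO basis and charges are IAO charges, at B3LYP-D3(BJ)/def2-SVP. Along the path the bonds change in one stage. The saddle point carries a C1-C6 bond order of 0.67 at the transition state and a C1-N5 bond order of 0.46. Counted against the two ends of the path, C1-C6 has made 61% of its change in bond order, and C1-N5 has made 58% of its change in bond order. The same structure has a synchronicity of 0.97 at the transition state, and the two forming and breaking bonds have made 60% of their change in bond order on average at the transition state. As to the place of the saddle point on the path, the blind forecast that the transition state would be central holds: the saddle point is central.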